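The problem as set: `[H]/[N:2]=[C:1](\N)[CH2:5][CH:10]([NH2:9])[NH:7]O>>[NH2+]=[C-:1][NH2:2].[H]/[N:9]=[CH:10]/[CH2:5][NH:7]O`. How high is the barrier of this step, and what is its reaction energy? The convention comes with it. Unless something else is named, an energy here is an electronic energy at ωB97M-V/def2-TZVP on geometries from B3LYP-D3(BJ)/def2-SVP in the gas phase, and a barrier is counted from the minimum at the reactant end of the path.

I start with the drawn structures. The reactant `[H]/[N:2]=[C:1](\N)[CH2:5][CH:10]([NH2:9])[NH:7]O` is one chain. It ends as two molecules, `[NH2:2][C-:1]=[NH2+]` and `[H]/[N:9]=[CH:10]/[CH2:5][NH:7]O`. I list the bonds. C5-C1 breaks, and that cuts the chain. C10-N7 breaks and C5-N7 forms, so the hydroxylamino nitrogen moves to the neighbouring carbon. N9-H9 breaks and N2-H9 forms, so one hydrogen crosses between two nitrogens. The reacting atoms form a ring of seven at the transition state. I commit to that list and go on.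

Next question: how high, and where is the hydrogen at the top? The forecaster reasoned that several strong bonds must come apart at once with scant new bonding to pay for it. It reasoned that a fragment with a divalent carbon should be a costly product. From this it expected a very high barrier and a product-like saddle point. The hydrogen should then sit mostly on N2, with its old bond to N9 stretched.

Now the computed energies. For the climb I get a barrier of 99.8 kcal/mol in electronic energy above the minimum at the reactant end of the path at ωB97M-V/def2-TZVP//B3LYP-D3(BJ)/def2-SVP in the gas phase. On the height, the blind forecast of 68.0 kcal/mol for the barrier in electronic energy above the minimum at the reactant end of the path at ωB97M-V/def2-TZVP//B3LYP-D3(BJ)/def2-SVP in the gas phase lies 31.8 kcal/mol under the calculated value.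

Then the hydrogen. The optimised saddle point has N2-H9 measuring 1.04 Å at the transition state and N9-H9 measuring 1.83 Å. For the new bond to hydrogen, the forecast of 1.20 Å for N2-H9 is 0.16 Å longer than the calculated value. The forecast of 1.40 Å for N9-H9 is 0.43 Å shorter than the calculated value.

What of the heavy atoms? One note on terms: the charges are IAO charges and the bond orders are of Wiberg's kind, in the IAO basis, at B3LYP-D3(BJ)/def2-SVP. In the calculation, N9-H9 has covered 94% of the way to its product bond order at the transition state, and N2-H9 has covered 92% of the way to its product bond order. For the skeleton, C5-C1 has covered 53% of the way to its product bond order, and C5-N7 has covered 36% of the way to its product bond order. As for the sequence, along the path C5-C1 lags behind N9-H9. The saddle point is late, and the path has a single stage.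

In short: a barrier of 99.8 kcal/mol in electronic energy above the minimum at the reactant end of the path at ωB97M-V/def2-TZVP//B3LYP-D3(BJ)/def2-SVP in the gas phase; a reaction energy of 42.0 kcal/mol in electronic energy between the minima at the two ends of the path at ωB97M-V/def2-TZVP//B3LYP-D3(BJ)/def2-SVP in the gas phase.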